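The bonds to be made and broken are read from the labels of `O=[C:3]1[CH2:1][CH:8]=[C:9](C(F)F)[CH2:5][O:6]1>>O=[C:3]=[O:6].FC(F)[C:9]([CH:8]=[CH2:1])=[CH2:5]`. As drawn, from left to right, this step is a retro-hetero-Diels-Alder loss of carbon dioxide from a 3,6-dihydro-2-pyranone to a diene. The reactant `O=[C:3]1[CH2:1][CH:8]=[C:9](C(F)F)[CH2:5][O:6]1` is a single six-membered ring, whose atoms run C3, C1, C8, C9, C5, O6 and back to C3. C3 is the carbonyl carbon: it carries an exocyclic oxygen by a double bond and is tied to the ring oxygen O6 by a single bond, so C3 and O6 belong to an ester group held within the ring. C1 is a methylene carbon between C3 and the alkene carbon C8. C8 bears one hydrogen and is joined to C9 by the only carbon-carbon double bond of the ring. C9 carries the difluoromethyl group, and its other ring neighbour is C5, a second methylene carbon, which is bonded to O6. Two ring bonds break, C1-C3 and C5-O6, and these are the two that flank the C3-O6 unit. No bond forms between atoms that were apart in the reactant. The unit C3-O6 departs with the exocyclic oxygen as carbon dioxide, `O=[C:3]=[O:6]`, in which O6-C3 rises to a double bond. The four remaining carbons make up the open-chain diene `[CH2:1]=[CH:8][C:9](=[CH2:5])C(F)F`: C1-C8 rises to a double bond, C9-C5 rises to a double bond, and C8-C9 drops to a single bond. C1 and C5 are now terminal methylene carbons, and C9 keeps the difluoromethyl group, whose atoms take part in no bond change. Both barriers are electronic energies in the gas phase, counted from the reactant at its lowest located minimum, on geometries from B3LYP-D3(BJ)/def2-SVP. -1.2 kcal/mol: by so much this step's barrier moves from M06-2X/def2-TZVP, 48.2 kcal/mol, to ωB97M-V/def2-TZVP, 47.0 kcal/mol. In its class, 476 steps computed alike, the same change comes to -1.4 kcal/mol in the median and to between -1.8 kcal/mol and -0.9 kcal/mol in eight of ten: this step lies inside that span. In eight of ten or more of these steps the class's median, added to the barrier at M06-2X/def2-TZVP, gave the barrier at ωB97M-V/def2-TZVP to within 0.5 kcal/mol: on a next step of the class computed alike allow for that much. For this step too the sum came within the allowance: 46.8 kcal/mol, 0.2 kcal/mol from its barrier at ωB97M-V/def2-TZVP.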